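A: The forecaster had this step in front of it and no number: `COC/[C:2](=[CH:8]\CCC[CH:7]=[CH2:4])[CH:9]=[CH2:3]>>COC[C:2]1=[CH:9][CH2:3][CH2:4][C@H:7]2CCC[C@H:8]21`. Its first thought was that neither reacting unit would carry strong activation.

B: What exactly is drawn there?

A: As drawn, from left to right, this step is an intramolecular Diels-Alder reaction.

A: The diene runs from C3 through C9 and C2 to C8, and C2 bears a methoxymethyl group. The alkene unit C7-C4 hangs from C8 on a tether of three methylene groups. C8-C7 and C3-C4 form. C2-C9 rises to a double bond, and C8-C2, C9-C3 and C7-C4 drop to single bonds. The product has a six-membered ring fused to a five-membered ring.

B: Which way did the forecaster lean on the barrier?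

A: The forecaster judged that the methoxymethyl group would be a weak donor and that the alkene would be plain. It expected an ordinary electronic gap. It reasoned that the tether would lower the barrier somewhat but leave the electronic cost in place.

B: And the two new bonds?

A: The forecaster reasoned that C8-C7 would be the shorter forming bond at the transition state since it would join atoms already held near each other. It expected C3-C4 to lag as the more flexible end. The forecaster concluded that the transition state would be central.

B: Then to the calculation. How high is the barrier?

A: Unless the sentence names something else, read every energy as electronic energy at ωB97M-V/def2-TZVP on geometries from B3LYP-D3(BJ)/def2-SVP in the gas phase and every barrier as measured from the reactant at its lowest located minimum. Across the methods tried, one set of structures, the saddle point and the minima on both sides as optimised at B3LYP-D3(BJ)/def2-SVP, gives a barrier in electronic energy above the reactant at its lowest located minimum in the gas phase of 22.3 kcal/mol at B3LYP-D3(BJ)/def2-SVP, 26.5 kcal/mol at B3LYP/6-31G(d), 24.9 kcal/mol at B3LYP-D3(BJ)/def2-TZVP, 20.1 kcal/mol at PBE0-D3(BJ)/def2-SVP and 27.4 kcal/mol at ωB97M-V/def2-TZVP. The blind forecast of 27.0 kcal/mol for the barrier in electronic energy above the reactant at its lowest located minimum at ωB97M-V/def2-TZVP//B3LYP-D3(BJ)/def2-SVP in the gas phase lies 0.4 kcal/mol under the calculated value and counts as a hit.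

B: Does a continuum medium move that barrier?

A: Take one polar case: at B3LYP-D3(BJ)/def2-SVP, in electronic energy, the SMD (solvation model based on density) continuum model of acetonitrile in place of the gas phase moves the barrier, counted from the reactant at its lowest located minimum, by 0.3 kcal/mol: the two values count as about the same. The companion case reads alike in form: at B3LYP-D3(BJ)/def2-SVP, in electronic energy, the SMD (solvation model based on density) continuum model of toluene in place of the gas phase moves the barrier, counted from the reactant at its lowest located minimum, by 0.1 kcal/mol: the two values count as about the same.

B: And the energy of the whole step?

A: The step comes to a reaction energy of -40.0 kcal/mol at ωB97M-V/def2-TZVP//B3LYP-D3(BJ)/def2-SVP in the gas phase, in electronic energy, between the reactant and the product, each at its lowest located minimum.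

B: What does the saddle point look like?

A: The saddle point is cis, and it has a single imaginary frequency of 491i cm-1. The path has a single stage. The optimised structure has C8-C7 measuring 2.34 Å at the transition state. The forecast of 2.15 Å for C8-C7 is 0.19 Å shorter than the calculated value. Its partner bond comes out with C3-C4 measuring 2.19 Å. The forecast of 2.35 Å for C3-C4 is 0.16 Å longer than the calculated value. The forecast that C8-C7 would be the shorter forming bond does not hold: C3-C4 is the shorter one.

B: Where do those two bonds finish?

A: The path ends with C8-C7 measuring 1.56 Å at the product end of the path and C3-C4 measuring 1.54 Å.

B: And the motion across the saddle point?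

A: C8-C7 makes up 39% of the stretching of the two forming bonds in the imaginary mode, and C3-C4 makes up 61% of the stretching of the two forming bonds in the imaginary mode.

B: Can we describe the bonding there as well?

A: Yes. By bond order is meant the Wiberg bond order in the IAO basis, by charge the IAO charge, at B3LYP-D3(BJ)/def2-SVP.

B: How far have the forming bonds come, then?

A: The saddle point carries a bond order of 0.31 for C8-C7 at the transition state and a bond order of 0.39 for C3-C4. The pair has a synchronicity of 0.89 at the transition state.

B: And the bonds of the diene and the alkene unit?

A: Along the diene stand a bond order of 1.34 for C2-C9 at the transition state, a bond order of 1.48 for C8-C2 and a bond order of 1.50 for C9-C3. In the alkene unit the calculation has a bond order of 1.54 for C7-C4.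

B: So where does the saddle point stand on the path?

A: On average the two forming bonds stand at 35% of their change in bond order. The blind forecast that the transition state would be central does not hold: the saddle point is early.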